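Take the structures as drawn: `CC(C)(C)[C:6](=[O:7])[CH-:2][N+:9]#[C:8]C#N>>CC(C)(C)[c:6]1[o:7][c:8](C#N)[n:9][cH:2]1`. What sits on the reacting atoms? On the left, C6 carries a tert-butyl group and a double bond to O7, and it is joined to C2. C2 carries one hydrogen and the formal negative charge. Its other neighbour is N9, which carries the formal positive charge and is triple-bonded to C8. C8 bears the cyano group. On the right stands a five-membered ring, with the tert-butyl group on C6 and the cyano group on C8.

Which bonds must change? Read the two drawings side by side. C8-O7 forms and closes the ring. C6-O7 drops to a single bond, C8-N9 drops to a double bond, and C2-C6 rises to a double bond.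

As drawn, from left to right, this step is a ring closure of a C-acyl nitrile ylide to an oxazole.

Now turn to the calculation. The saddle point and the minima on both sides were optimised at B3LYP-D3(BJ)/def2-SVP, and every other level here is a single point on those geometries. Two questions are open for you. What does going to another level do to the barrier? And how high is the barrier at each level?

One convention comes ahead of the numbers: what follows is electronic energy at B3LYP-D3(BJ)/def2-SVP in the gas phase, with each barrier counted from the reactant at its lowest located minimum, wherever nothing else is named.

Start with the level that changes the basis set alone: from B3LYP-D3(BJ)/def2-SVP to B3LYP-D3(BJ)/6-31G(d)//B3LYP-D3(BJ)/def2-SVP the barrier, counted from the reactant at its lowest located minimum, moves by 0.7 kcal/mol: the two values count as about the same; both barriers are in electronic energy in the gas phase. Now take the level that changes the functional on the same basis set: from B3LYP-D3(BJ)/def2-SVP to PBE0-D3(BJ)/def2-SVP//B3LYP-D3(BJ)/def2-SVP the barrier, counted from the reactant at its lowest located minimum, moves by 0.3 kcal/mol: the two values count as about the same; both barriers are in electronic energy in the gas phase.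

And the barriers themselves? On the geometries optimised at B3LYP-D3(BJ)/def2-SVP, the saddle point's and those of the minima on both sides, the barrier in electronic energy above the reactant at its lowest located minimum in the gas phase comes to 1.4 kcal/mol at B3LYP-D3(BJ)/def2-SVP, 0.7 kcal/mol at B3LYP-D3(BJ)/6-31G(d) and 1.7 kcal/mol at PBE0-D3(BJ)/def2-SVP.

Now look at the two ends of the path, `CC(C)(C)C(=O)[CH-][N+]#CC#N` and `CC(C)(C)c1cnc(C#N)o1`. What lies between them? The calculation gives a -41.1 kcal/mol reaction energy between the reactant and the product, each at its lowest located minimum, in electronic energy at B3LYP-D3(BJ)/def2-SVP in the gas phase. Next in the order stands a -43.6 kcal/mol reaction energy between the reactant and the product, each at its lowest located minimum, in electronic energy at B3LYP-D3(BJ)/6-31G(d)//B3LYP-D3(BJ)/def2-SVP in the gas phase. Last comes a -47.1 kcal/mol reaction energy between the reactant and the product, each at its lowest located minimum, in electronic energy at PBE0-D3(BJ)/def2-SVP//B3LYP-D3(BJ)/def2-SVP in the gas phase.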